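Let us start where the forecaster started. You have the same view it had: the drawn structures, the bonds that change, the level, the medium and the question. You have no energy, no distance and no bond order from the calculation. Here is the reaction, with labels on the reacting atoms: `C[N:10]1[C:8](=[O:7])[C:4](=[O:1])[CH:2]=[C:9]1c1ncco1>>C/[N:10]=[C:9](\c1ncco1)[CH:2]=[C:4]=[O:1].[C-:8]#[O+:7]`.

As drawn, from left to right, this step is a loss of carbon monoxide from a pyrrole-2,3-dione to an imidoylketene.

Read the left side with me. The ring of the reactant has five atoms. Walk round it from N10 to C8, on to C4, then C2, then C9, and back to N10. N10 carries a methyl group, C8 carries O7 as a carbonyl oxygen, and C4 carries O1 in the same way. C2 bears one hydrogen and is double-bonded to C9, and C9 also carries the oxazolyl group.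

Now read the right side. Which bonds must go? Two bonds break, N10-C8 and C8-C4, and these are the two ring bonds at C8. C8 leaves with O7 as carbon monoxide. The open chain that stays behind runs from N10 through C9 and C2 to C4. N10-C9 rises to a double bond, C4-C2 rises to a double bond, C2-C9 drops to a single bond, and C8-O7 rises to a triple bond.

What did the forecaster make of this? It reasoned that C8-C4 joined two carbonyl carbons and should be a weak bond. It expected that bond to be stretched a long way at the transition state. The forecaster reasoned that N10-C8 was an amide bond reinforced by the nitrogen lone pair. It expected that bond to stretch only a little. The forecaster guessed a length for each of the two.

And the height of the climb? The forecaster reasoned that the departing carbon monoxide would be very stable and that the ketene would be conjugated. It expected the lost donation from nitrogen to add to the cost. It guessed a figure for the barrier.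

Last came the look of the transition state. The forecaster pictured one bond almost broken and the other partly stretched, with the fragments still unseparated. It concluded that the transition state would be central.

Now let us turn to the calculation. The level is ωB97M-V/def2-TZVP//B3LYP-D3(BJ)/def2-SVP in the gas phase and the energies are given in free energy (low modes after Grimme, 1 atm), unless something else is named; a barrier is counted from the reactant at its lowest located minimum.

How high is the climb? The calculation gives a barrier in free energy (low modes after Grimme, 1 atm) above the reactant at its lowest located minimum at ωB97M-V/def2-TZVP//B3LYP-D3(BJ)/def2-SVP in the gas phase that comes to 38.8 kcal/mol. The blind forecast of 32.0 kcal/mol for the barrier in free energy (low modes after Grimme, 1 atm) above the reactant at its lowest located minimum at ωB97M-V/def2-TZVP//B3LYP-D3(BJ)/def2-SVP in the gas phase came out 6.8 kcal/mol too low.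

And the two ends of the step? The separated products stand at a reaction energy of 14.4 kcal/mol in free energy (low modes after Grimme, 1 atm) between the separate, relaxed molecules of the two sides at ωB97M-V/def2-TZVP//B3LYP-D3(BJ)/def2-SVP in the gas phase.

Next, look at the saddle point itself. It has a single imaginary frequency of 210i cm-1, and along the path the bonds change in one stage. Inside that mode, N10-C8 makes up 38% of the stretching of the two breaking bonds in the imaginary mode, and C8-C4 makes up 62% of the stretching of the two breaking bonds in the imaginary mode.

What happens to the bond from the nitrogen to the departing carbon? The optimised structures run from an N10-C8 distance of 1.40 Å at the reactant end of the path to an N10-C8 distance of 2.08 Å at the transition state. The forecast of 1.58 Å for N10-C8 came out 0.50 Å too short.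

Now take the other ring bond at the departing carbon. Here the path runs from a C8-C4 distance of 1.57 Å at the reactant end of the path to a C8-C4 distance of 2.31 Å at the transition state. The forecast of 2.05 Å for C8-C4 came out 0.26 Å too short.

You can also follow the electrons. Charges are IAO charges and bond orders are Wiberg bond orders in the IAO basis, at B3LYP-D3(BJ)/def2-SVP. At the departing carbon, the charge passes from 0.37 e on C8 at the reactant end of the path to 0.17 e on C8 at the transition state. At its ring neighbour, the charge passes from 0.30 e on C4 at the reactant end of the path to 0.44 e on C4 at the transition state.

What does the chain look like at the saddle point? The calculation shows a bond order of 1.66 for N10-C9, a bond order of 1.52 for C4-C2 and a bond order of 1.13 for C2-C9. The two carbonyl groups show a bond order of 2.32 for C8-O7 and a bond order of 2.00 for C4-O1.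

Finally, how much remains of the two breaking bonds? The bond order of N10-C8 at the transition state, 0.32, is larger than that of C8-C4, 0.22. Measured as progress, N10-C8 has covered 73% of the way to its product bond order at the transition state, and C8-C4 has covered 75% of the way to its product bond order. On average the two breaking bonds stand at 74% of their change in bond order, with a synchronicity of 0.99 at the transition state. The blind forecast that the transition state would be central does not hold: this is a late transition state.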